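`[O:5]=[CH:1][O:8][CH2:9][C:7]#[CH:4]`

Two bonds do the main work in this rearrangement: O5-C4 forms and O8-C9 breaks. The starting material is `[O:5]=[CH:1][O:8][CH2:9][C:7]#[CH:4]`, a formate ester whose single-bonded oxygen O8 carries the methylene carbon C9, which is joined to C7 of a terminal alkyne. The product is `[O:5]([CH:4]=[C:7]=[CH2:9])[CH:1]=[O:8]`. Reading the two drawings side by side, the formyl carbon C1 keeps both of its oxygens but they swap roles. O5-C1 drops to a single bond and C1-O8 rises to a double bond. On the carbon side, C9-C7 rises to a double bond, and the triple bond C7-C4 is drawn as a double bond in the product, so the three carbons end up as an allene with O5 attached at C4. At the saddle point the reacting atoms O5, C1, O8, C9, C7 and C4 form a ring of six atoms.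

For somebody who reads a barrier in a paper and wants to plan around it, the open questions are plain. How high is the climb to this saddle point? How much does the number move when the same structures are scored with another functional and basis set? A word on bookkeeping comes before any energy: what follows is electronic energy at B3LYP-D3(BJ)/def2-SVP in the gas phase wherever nothing else is named, with each barrier counted from the minimum at the reactant end of the path.

The geometry's own method gives a 40.4 kcal/mol barrier in electronic energy above the minimum at the reactant end of the path at B3LYP-D3(BJ)/def2-SVP in the gas phase. With the dispersion term left out, the calculation gives a 41.1 kcal/mol barrier in electronic energy above the minimum at the reactant end of the path at B3LYP/def2-SVP//B3LYP-D3(BJ)/def2-SVP in the gas phase. The next functional in line gives a 46.8 kcal/mol barrier in electronic energy above the minimum at the reactant end of the path at M06-2X/def2-TZVP//B3LYP-D3(BJ)/def2-SVP in the gas phase. The remaining one gives a 43.3 kcal/mol barrier in electronic energy above the minimum at the reactant end of the path at ωB97M-V/def2-TZVP//B3LYP-D3(BJ)/def2-SVP in the gas phase.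

What of the energy balance between ester and allene? The geometry's own method gives a reaction energy of -3.6 kcal/mol in electronic energy between the minima at the two ends of the path at B3LYP-D3(BJ)/def2-SVP in the gas phase. Next the calculation gives a reaction energy of -3.5 kcal/mol in electronic energy between the minima at the two ends of the path at B3LYP/def2-SVP//B3LYP-D3(BJ)/def2-SVP in the gas phase. Then comes a reaction energy of 0.7 kcal/mol in electronic energy between the minima at the two ends of the path at M06-2X/def2-TZVP//B3LYP-D3(BJ)/def2-SVP in the gas phase. The remaining result is a reaction energy of 0.4 kcal/mol in electronic energy between the minima at the two ends of the path at ωB97M-V/def2-TZVP//B3LYP-D3(BJ)/def2-SVP in the gas phase.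

Now the shifts of the barrier, in the same order of methods. According to the calculation, going from B3LYP-D3(BJ)/def2-SVP to B3LYP/def2-SVP//B3LYP-D3(BJ)/def2-SVP, in electronic energy in the gas phase, moves the barrier, counted from the minimum at the reactant end of the path, by 0.7 kcal/mol, which counts as about the same. Next, going from B3LYP-D3(BJ)/def2-SVP to M06-2X/def2-TZVP//B3LYP-D3(BJ)/def2-SVP, in electronic energy in the gas phase, raises the barrier, counted from the minimum at the reactant end of the path, by 6.4 kcal/mol. Finally, going from B3LYP-D3(BJ)/def2-SVP to ωB97M-V/def2-TZVP//B3LYP-D3(BJ)/def2-SVP, in electronic energy in the gas phase, raises the barrier, counted from the minimum at the reactant end of the path, by 3.0 kcal/mol.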